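`C1C[N+:6]([O-:7])=[CH:8]C1.CC(C)[C:2]#[C:9]C>>CC(C)[C:2]1=[C:9](C)[O:7][N:6]2CCC[C@H:8]21`

`C1C[N+:6]([O-:7])=[CH:8]C1.CCC[C:2]#[C:9]C>>CCC[C:2]1=[C:9](C)[O:7][N:6]2CCC[C@H:8]21`

Taken from left to right as drawn, each of the two reactions is a 1,3-dipolar cycloaddition of a nitrone to an alkyne.

Same nitrone on the left of both reactions: a ring of five atoms with N6 and C8 joined by a double bond and three methylene carbons closing the ring, O7 on N6, formal plus on N6, formal minus on O7. Its partner in both is an alkyne, C2 triple-bonded to C9, with a methyl group on C9. The one change: in the isopropyl member C2 carries an isopropyl group, attached through its central carbon; in the propyl member C2 carries a propyl group, attached through a methylene end. On the right of each stands one bicyclic product: a new ring of five atoms, C2, C9, O7, N6 and C8, fused to the old ring along N6-C8. Two bonds form: C8-C2 and O7-C9. Nothing breaks outright. C8-N6 drops to a single bond, C2-C9 drops to a double bond, and the formal charges on N6 and O7 are gone. Note for later: the changed group sits on C2 on both sides, directly on an atom whose bonds change, as C2 is one end of the new bond C8-C2 and one end of C2-C9.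

Only the medium changes; the reaction energies stay electronic and at B3LYP-D3(BJ)/def2-SVP; the same structures, those optimised in the gas phase, are used in both media; reaction energies are ranked with their signs, the more negative being the lower, and not ranked at 1.0 kcal/mol or less apart; one definition serves both members: right-hand side less left-hand side, taken between the separate, relaxed molecules of the two sides.

In the gas phase, -46.7 kcal/mol is computed as the reaction energy of the isopropyl member, -48.2 kcal/mol as that of the propyl member; the propyl member's reaction energy is the lower of the two, by 1.5 kcal/mol.

In a conductor-like polarizable continuum model of toluene the isopropyl member shows a reaction energy of -43.9 kcal/mol, the propyl member one of -45.4 kcal/mol; the two differ by 1.5 kcal/mol, with the propyl member the lower.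

Subtracting the isopropyl member's reaction energy from the propyl member's gives the energy of a formal exchange: the propyl member's reaction forwards, the isopropyl member's backwards.

The step from the gas phase to the conductor-like model of toluene changes the reaction energy of the isopropyl member by +2.8 kcal/mol and that of the propyl member by +2.8 kcal/mol: the difference stays at -1.5 kcal/mol, the same to the tenth.

For 482 counted pairs from 461 reactions of the class, the median shift of a reaction energy is 2.9 kcal/mol in size, the median change of a difference 0.2 kcal/mol; eight in ten differences change by 0.5 kcal/mol or less; for the 315 pairs that can be ranked in the gas phase, the ranking in the conductor-like model of toluene is the same in 299, reversed in none and too close to call in 16; this pair was itself counted for the class.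

In the case of one more pair from this class, the difference in the gas phase is kept as the estimate in the conductor-like model of toluene, with 0.5 kcal/mol either way covering eight cases out of ten; the ranking is kept in 299 of 315 ranked pairs; one reaction energy alone shifts by 2.9 kcal/mol in the median, at least double the 0.2 kcal/mol of a difference; the counts compare one setting with the other and give no verdict on the continuum model.

The rule holds exactly here: the difference is the same to the tenth at both settings; in the gas phase as in the conductor-like model of toluene, the lower reaction energy belongs to the propyl member.

How often such an estimate holds was counted on some computed cases of the class; for further cases it may hold less often.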